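Start with the groups at the reacting atoms, as drawn in `C/[CH:8]=[N+:1](/C)[O-:9].C[C:4]#[C:3]Br>>C[C@H:8]1[N:1](C)[O:9][C:4](C)=[C:3]1Br`. On the nitrone, C8 carries one methyl group and one hydrogen and is double-bonded to N1. N1 carries the formal plus charge, a methyl group of its own and O9, and O9 carries the formal minus charge. On the alkyne, C3 and C4 are the two triply bonded carbons: C3 carries bromine, C4 carries a methyl group, and neither has a hydrogen.

The step drawn here, read from left to right, is a 1,3-dipolar cycloaddition of a nitrone to an alkyne.

Reading the labels across the arrow, two bonds form. C8-C3 is a new bond, joining the carbon end of the nitrone to the alkyne carbon that bears bromine. O9-C4 is the other new bond, joining the oxygen of the nitrone to the alkyne carbon that bears the methyl group. C8-N1 drops to a single bond, and C3-C4 drops to a double bond. At the saddle point, C8, N1, O9, C4 and C3 make up a ring of five atoms.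

The product is a neutral molecule with a new five-membered ring, in which nitrogen and oxygen are neighbours and one carbon-carbon double bond remains. The formal charges are gone. C8 is now a stereocentre, bearing its methyl group, its hydrogen, N1 and C3, and it is drawn as one configuration. C3 now bears C8 beside its bromine, and C4 bears O9 beside its methyl group.

Electronic energies in the gas phase, barriers from the separated molecules; both levels on geometries from B3LYP-D3(BJ)/def2-SVP.

-8.1 kcal/mol: by so much this step's barrier moves from B3LYP/def2-SVP, 16.1 kcal/mol, to B3LYP-D3(BJ)/def2-SVP, 8.0 kcal/mol.

The 194 steps of its class computed alike show -7.7 kcal/mol in the median for that change, eight of ten between -9.1 kcal/mol and -6.1 kcal/mol: this step lies inside that span.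

In eight of ten or more of these steps the class's median, added to the barrier at B3LYP/def2-SVP, gave the barrier at B3LYP-D3(BJ)/def2-SVP to within 1.6 kcal/mol: on a next step of the class computed alike allow for that much.

On this step itself 16.1 kcal/mol with the median added gives 8.4 kcal/mol, 0.4 kcal/mol from the 8.0 kcal/mol at B3LYP-D3(BJ)/def2-SVP: within that allowance.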